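The forecaster had the structures, the bonds that change, the level, the medium and the question, and it had no number from the calculation. The step as drawn is `C[SiH:2](C)[O:1]/[CH:7]=[CH:8]\[C:6](c1cc(F)cc(F)c1)=[O:3]>>C[SiH:2](C)[O:3]/[C:6](c1cc(F)cc(F)c1)=[CH:8]\[CH:7]=[O:1]`. As drawn, from left to right, this step is a 1,5-shift of a silyl group between the two oxygens of a silyl enol ether of a 1,3-dicarbonyl compound.

In the reactant, Si2 is bonded to O1 and carries two methyl groups and a hydrogen. O1 is joined to C7, a double bond links C7 to C8, and C8 is joined to C6, which bears the carbonyl oxygen O3 and a difluorophenyl ring. O3-Si2 forms and O1-Si2 breaks, while C6-C8 and C7-O1 each rise to a double bond and O3-C6 and C8-C7 each drop to a single bond.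

The forecaster reasoned that conjugation would keep the chain O1, C7, C8, C6, O3 cis, with O3 pointed at silicon. It pictured silicon as five-coordinate and weakly bound to both oxygens at once. The forecaster judged that silicon would tolerate this arrangement and that the methyl groups and the hydrogen would leave it room. The forecaster concluded that the shift should be fairly easy. The forecaster thought that the difluorophenyl ring on C6 would weaken O3 as a donor. It also reasoned that the ring would stabilize charge on the chain, and it judged the net effect to be small. The forecaster thought the two ends close in energy, and it inferred a central transition state. The forecaster expected both silicon-oxygen bonds to stretch past a normal single bond at the saddle point. It expected the forming bond O3-Si2 to be a little longer than the breaking bond O1-Si2.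

Energies are given in free energy (low modes after Grimme, 1 M) at ωB97M-V/def2-TZVP//B3LYP-D3(BJ)/def2-SVP in the gas phase, unless something else is named, and a barrier is counted from the minimum at the reactant end of the path. The saddle point between `C[SiH](C)O/C=C\C(=O)c1cc(F)cc(F)c1` and `C[SiH](C)O/C(=C\C=O)c1cc(F)cc(F)c1` has a single imaginary frequency of 133i cm-1. Across the step, the calculation has a reaction energy in free energy (low modes after Grimme, 1 M) between the minima at the two ends of the path at ωB97M-V/def2-TZVP//B3LYP-D3(BJ)/def2-SVP in the gas phase that comes to 0.7 kcal/mol. The path out of `C[SiH](C)O/C=C\C(=O)c1cc(F)cc(F)c1` crosses a 9.3 kcal/mol barrier in free energy (low modes after Grimme, 1 M) above the minimum at the reactant end of the path at ωB97M-V/def2-TZVP//B3LYP-D3(BJ)/def2-SVP in the gas phase. The blind forecast of 19.0 kcal/mol for the barrier in free energy (low modes after Grimme, 1 M) above the minimum at the reactant end of the path at ωB97M-V/def2-TZVP//B3LYP-D3(BJ)/def2-SVP in the gas phase was 9.7 kcal/mol too high.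

Now the geometry around silicon. The optimised structures have O1-Si2 at 1.73 Å at the reactant end of the path and O1-Si2 at 1.92 Å at the transition state. The forecast of 1.95 Å for O1-Si2 was 0.03 Å too long, which counts as a hit. On the forming side, the calculation has O3-Si2 at 1.72 Å at the product end of the path and O3-Si2 at 1.94 Å at the transition state. The forecast of 2.00 Å for O3-Si2 was 0.06 Å too long, which counts as a hit.

The charges are IAO charges and the bond orders are of Wiberg's kind, in the IAO basis, at B3LYP-D3(BJ)/def2-SVP. Around silicon, the saddle point shows an O3-Si2 bond order of 0.45 at the transition state and an O1-Si2 bond order of 0.45. The carbon chain has a C6-C8 bond order of 1.31 and a C8-C7 bond order of 1.40. Its two carbon-oxygen bonds have a C7-O1 bond order of 1.43 and an O3-C6 bond order of 1.40. Silicon carries 1.15 e on Si2 at the reactant end of the path and 1.13 e on Si2 at the transition state. The oxygen that starts out bonded to it has -0.51 e on O1 at the reactant end of the path and -0.45 e on O1 at the transition state. The carbonyl oxygen has -0.45 e on O3 at the reactant end of the path and -0.46 e on O3 at the transition state.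

The motion across the saddle point involves both silicon-oxygen bonds: O3-Si2 makes up 48% of the stretching of the two forming and breaking bonds in the imaginary mode, and O1-Si2 makes up 52% of the stretching of the two forming and breaking bonds in the imaginary mode. How far have these two bonds come? O3-Si2 has made 61% of its change in bond order at the transition state, and O1-Si2 has made 37% of its change in bond order. On average the two forming and breaking bonds stand at 49% of their change in bond order, with a synchronicity of 0.75 at the transition state. The blind forecast that the transition state would be central holds: the saddle point is central.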